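Start with what sits on the reacting atoms in `[H]/N=[C:9](C)/[N+:7](=[CH:3]\C)[C-:1](C)C>>[H]/N=[C:9](\C)[C:1](C)(C)/[N:7]=[CH:3]/C`. On the left, N7 bears the positive formal charge. It is double-bonded to C3, which carries one methyl group and one hydrogen, and it is single-bonded to both C1 and C9. C1 bears the negative formal charge and two methyl groups. C9 carries one methyl group and a double bond to a nitrogen with a hydrogen on it. A negative carbon therefore sits right next to a positive nitrogen, and C9 hangs off that same nitrogen. On the right, C1 holds its two methyl groups, N7 and C9, and both formal charges are gone. N7 is now a neutral imine nitrogen with a double bond to C3. As drawn, C1-C9 forms and C9-N7 breaks. At the transition state C1, C9 and N7 make up a three-membered ring.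

The forecaster reasoned that a shift of C9 between two neighbouring atoms would be electronically demanding. It argued that three atoms would have to share one pair of electrons across a near triangle while the two formal charges vanished, but that electron count is mistaken, as the shift involves both the lone pair on C1 and the C9-N7 bonding pair. The forecaster concluded that this demand would set the height of the barrier. The forecaster pictured C9-N7 as already stretched at the transition state, and it pictured C1-C9 as still long. The forecaster reasoned that cleavage would run ahead of bond formation, because the departing group would be a stabilised fragment and C1 would receive it with two methyl groups already in place.

Now to the computed structures. The ends of the path give the scale, with C9-N7 at 1.46 Å at the reactant end of the path and C1-C9 at 1.55 Å at the product end of the path. The saddle point itself has lengths of 1.86 Å for C1-C9 and 1.59 Å for C9-N7 at the transition state. The forecast of 2.25 Å for C1-C9 is 0.39 Å longer than the calculated value. For the other distance, the forecast of 1.95 Å for C9-N7 is 0.36 Å longer than the calculated value.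

How far has each bond come? Bond orders are Wiberg bond orders in the IAO basis and charges are IAO charges, at B3LYP-D3(BJ)/def2-SVP. The optimised saddle point carries a bond order of 0.47 for C1-C9 at the transition state and a bond order of 0.68 for C9-N7. C1-C9 has covered 51% of the way to its product bond order, and C9-N7 has covered 26% of the way to its product bond order. As for the relative progress of these bonds, the blind forecast that C9-N7 would be further along than C1-C9 at the transition state does not hold: at the transition state, C1-C9 is further along than C9-N7. On average the two forming and breaking bonds stand at 38% of their change in bond order at the transition state, and the saddle point is early. The path has a single stage.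

What do C1 and N7 carry in the calculation, given their drawn formal charges? The reactant holds -0.04 e on C1 at the reactant end of the path and 0.02 e on N7. The saddle point holds 0.07 e on C1 at the transition state and -0.10 e on N7.

That leaves the height of the climb and the end of the step. What follows is electronic energy at M06-2X/def2-TZVP on geometries from B3LYP-D3(BJ)/def2-SVP in the gas phase wherever nothing else is named, with each barrier counted from the minimum at the reactant end of the path. With the saddle point and the minima on both sides kept as optimised at B3LYP-D3(BJ)/def2-SVP, the barrier in electronic energy above the minimum at the reactant end of the path in the gas phase comes to 23.6 kcal/mol at B3LYP-D3(BJ)/def2-SVP, 21.9 kcal/mol at ωB97M-V/def2-TZVP and 21.8 kcal/mol at M06-2X/def2-TZVP. The blind forecast of 31.0 kcal/mol for the barrier in electronic energy above the minimum at the reactant end of the path at M06-2X/def2-TZVP//B3LYP-D3(BJ)/def2-SVP in the gas phase lies 9.2 kcal/mol over the calculated value. The path closes with a -42.1 kcal/mol reaction energy in electronic energy between the minima at the two ends of the path at M06-2X/def2-TZVP//B3LYP-D3(BJ)/def2-SVP in the gas phase.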